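Put a tert-butyl group where a methyl group stood, on a carbon that is no end of the new bond: what does that do to this ring closure?

Look at the methyl member, `C[C:9]#[N+:7][C-:4](C)[C:1](C)=[O:6]`, and you see an open chain. C1 carries a methyl group and a double bond to O6, C4 carries the formal negative charge, N7 the formal positive charge, and C9 is triply bonded to N7. The whole reaction is `C[C:9]#[N+:7][C-:4](C)[C:1](C)=[O:6]>>C[c:9]1[n:7][c:4](C)[c:1](C)[o:6]1`. What has to happen? O6 has to reach C9. C9-O6 forms, and C4-C1, C9-N7 and C1-O6 change in the same step. The product is a five-membered ring.

The tert-butyl member, `C[C:9]#[N+:7][C-:4]([C:1](C)=[O:6])C(C)(C)C`, differs at one position: the group on C4. Where is C4 relative to the reacting atoms? It is bonded to C1, which holds O6, and to N7, which holds C9, and it is itself an end of C4-C1, one of the bonds that change. Two questions lie open. What does the swap on C4 do to the barrier? And what, if anything, differs at the transition state, in C9-O6 and in the charges on the atoms it joins?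

Take the barrier. For all that comes, the level is ωB97M-V/def2-TZVP//B3LYP-D3(BJ)/def2-SVP in the gas phase and the energies are given in electronic energy, unless something else is named; a barrier is counted from the reactant at its lowest located minimum. Now the swap itself: going from the methyl member to the tert-butyl member raises the barrier in electronic energy above the reactant at its lowest located minimum at ωB97M-V/def2-TZVP//B3LYP-D3(BJ)/def2-SVP in the gas phase by 3.2 kcal/mol, from 1.4 kcal/mol to 4.6 kcal/mol.

Next, look inside the two transition states. To read them, note that by bond order is meant the Wiberg bond order in the IAO basis, by charge the IAO charge, at B3LYP-D3(BJ)/def2-SVP. Where on the path does each one stand? The transition state is early in both members. How far has C9-O6 come, and what charge sits on C9 and on O6? The two members are about the same in the share of its change in bond order that C9-O6 has made, the charge on C9 and the charge on O6, all at the transition state.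

Where does the step end? Both members close to the ring, `Cc1nc(C)c(C)o1` and `Cc1nc(C(C)(C)C)c(C)o1`. How do the two ends compare in energy? The reaction energy in electronic energy between the separate, relaxed molecules of the two sides at ωB97M-V/def2-TZVP//B3LYP-D3(BJ)/def2-SVP in the gas phase for the methyl member, -52.3 kcal/mol, is lower than that for the tert-butyl member, -49.4 kcal/mol.

What do the two barriers look like at the level that supplied the geometries? The barrier in electronic energy above the reactant at its lowest located minimum at B3LYP-D3(BJ)/def2-SVP in the gas phase for the methyl member, 2.1 kcal/mol, is lower than that for the tert-butyl member, 6.3 kcal/mol.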